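Look at the two molecules as drawn before anything else. The first is `CC(=O)[C:9]#[N+:3][N-:7]C`: three reacting atoms in a row, C9, N3 and N7. C9 carries an acetyl group, N3 bears the formal positive charge, and N7 bears the formal negative charge and a methyl group. The second is `FC(F)(F)[C:8]#[CH:4]`, an alkyne whose C8 holds a trifluoromethyl group while C4 holds only a hydrogen.

What has to happen to reach `CC(=O)[c:9]1[n:3][n:7](C)[cH:4][c:8]1C(F)(F)F`? Two new bonds are needed. C9-C8 forms and N7-C4 forms, and the result is a five-membered ring as drawn. In that product the acetyl group on C9 and the trifluoromethyl group on C8 stand on neighbouring ring atoms, and the methyl-bearing N7 is joined to the carbon that keeps its hydrogen.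

Now the bookkeeping. You need to know where the structures come from: the saddle point and the minima on both sides were optimised at B3LYP-D3(BJ)/def2-SVP, and each other level is a single point on those geometries. And what convention do the energies use? Here it is: barriers are counted from the separated molecules; unless something else is named they are given in electronic energy, in the gas phase, at B3LYP-D3(BJ)/def2-SVP.

Two questions are open. What does going to each other level do to the barrier of this step? And how high is the barrier at each level?

Take the shifts to begin with, keeping the same functional name and changing the basis set. For this saddle point, set against B3LYP-D3(BJ)/def2-SVP, B3LYP-D3(BJ)/def2-TZVP//B3LYP-D3(BJ)/def2-SVP raises the barrier, counted from the separated molecules, by 4.0 kcal/mol, both in electronic energy in the gas phase. Then turn to the remaining level, where set against B3LYP-D3(BJ)/def2-SVP, M06-2X/6-311+G(d,p)//B3LYP-D3(BJ)/def2-SVP raises the barrier, counted from the separated molecules, by 3.3 kcal/mol, both in electronic energy in the gas phase.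

Now you can hear the barriers themselves, in the same order of levels: with the saddle point and the minima on both sides kept as optimised at B3LYP-D3(BJ)/def2-SVP, the barrier in electronic energy above the separated molecules in the gas phase comes to 1.1 kcal/mol at B3LYP-D3(BJ)/def2-SVP, 5.1 kcal/mol at B3LYP-D3(BJ)/def2-TZVP and 4.4 kcal/mol at M06-2X/6-311+G(d,p).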